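Study notes, one step, looking first at what sits on the reacting atoms: `C(=O)(c1cc2c(/C(=C(\c3ccccc3)N([C:4](=[O:1])[O:3][C:9](C)([CH3:7])C)c3ccc4c(c3)nc(CN(C)C)n4C)C(N2)=O)cc1)OC>>c1ccccc1/C(N(c1cc2c(n(c(CN(C)C)n2)C)cc1)[C:4]([OH:1])=[O:3])=C1\c2c(cc(C(OC)=O)cc2)NC1=O.[C:9](=[CH2:7])(C)C`. C4 is the carbonyl carbon, and it bears O1, O3 and a nitrogen. That nitrogen also carries an aryl ring and an alkene carbon with a phenyl group. O3 joins C4 to C9, a tertiary carbon with two methyl groups and C7, itself a methyl carbon bearing H7.

As drawn, the step is a loss of isobutene from a tert-butyl carbamate.

Which bonds change? O1-H7 forms, while O3-C9 and C7-H7 break. As drawn, C4-O1 drops to a single bond, and C4-O3 and C9-C7 each rise to a double bond.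

The forecaster reasoned that C9 would stabilise positive charge well, so the carbon-oxygen bond should stretch ahead of the proton transfer. The forecaster pictured a transition state like a tert-butyl cation paired with a carbamate anion. It reasoned that in the gas phase nothing would help this charge separation, so the barrier should stay high. The nitrogen lone pair was thought to be shared with the electron-poor enamine unit and the aryl ring. That sharing should make O1 a weaker base, and it should make the departing carbamate a better leaving group. The forecaster judged that the second effect should win modestly, which would put the barrier slightly below that of a simple tert-butyl ester. The forecaster expected O1 to be a stronger acceptor once it carried anionic charge, and it thought the methyl carbon of the cation-like fragment would be quite acidic. H7 should therefore sit roughly equally far from C7 and O1, with C7-H7 clearly stretched.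

Now the geometries, side by side. The reactant has O3-C9 of length 1.47 Å at the path's reactant end and C7-H7 at 1.09 Å at the path's reactant end. Next picture over, the optimised structure has 1.41 Å for O1-H7 and 2.22 Å for O3-C9 and 1.25 Å for C7-H7 in the transition structure. The product side has O1-H7 measuring 0.98 Å at the product end.

Take O1-H7. The blind forecast of 1.33 Å for O1-H7 in the transition structure proved 0.08 Å too short. The forecast of 1.30 Å for C7-H7 lay 0.05 Å too long.

Bond orders next: the Wiberg bond orders come from GFN2-xTB. For the three bonds that form or break, the calculation returns an O1-H7 bond order of 0.28 in the transition structure, an O3-C9 bond order of 0.18 and a C7-H7 bond order of 0.54. The bonds whose drawn order changes sit at a C4-O1 bond order of 1.36, a C4-O3 bond order of 1.48 and a C9-C7 bond order of 1.37.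

How high is the step? Gas-phase electronic energy is meant, counted from the reactant-side minimum. The neural network potential OrbMol v2 yielded the energies and coordinates. The potential imitates ωB97M-V in def2-TZVPD. A small network taught on like steps at the potential's target DFT level adjusted the electronic energies and left the geometries unchanged. This step carries a barrier that comes to 41.4 kcal/mol. The blind forecast of 37.0 kcal/mol for the barrier lay 4.4 kcal/mol too low. The barrier comes from a single initial conformer.

And where do the products lie? The computation returns an 11.9 kcal/mol reaction energy between the path's two minima, with the products together as one complex. The electronic energies hold no zero-point energy, while a hydrogen moves in this step.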